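The forecaster thought at once that the bare ylide in `[CH2:5]=[NH+:8][CH2-:1].FC(F)(F)C[C:2]#[CH:7]>>FC(F)(F)C[C:2]1=[CH:7][CH2:5][NH:8][CH2:1]1` would be high in energy and eager to react. The step drawn here, read from left to right, is a 1,3-dipolar cycloaddition of an azomethine ylide to an alkyne. Partner A is `[CH2:5]=[NH+:8][CH2-:1]`, which bears C1, C5 and N8, and partner B is `[CH:7]#[C:2]CC(F)(F)F`, which bears C2 and C7.

Let us read the drawing slowly before we go on. In partner A, N8 stands in the middle, doubly bonded to C5 and singly bonded to C1, with a formal plus on the nitrogen and a formal minus on C1. In partner B, C7 is the terminal alkyne carbon and still bears its hydrogen, while C2 carries a methylene group and, beyond it, the trifluoromethyl group. Two bonds form, C5-C7 and C1-C2, and they close a ring of five atoms that holds N8. In the drawn product C5-N8 is a single bond and C7-C2 is a double bond.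

The forecaster reasoned that the two ends of the ylide should be alike. It argued that any difference between the new bonds would have to come from the alkyne. The forecaster judged that the chain on C2 would pull on the alkyne only mildly through its saturated carbon. The forecaster concluded that an eager ylide would make the climb easy and that a weakly activated alkyne would make it somewhat harder. With a dipole this reactive, the transition state should come early and both bonds should still be long. The forecaster expected C5-C7 to be the shorter of the two because the terminal carbon C7 should be easier to approach. The forecaster expected C1-C2 to trail it because the substituent and the polarization of the alkyne should both hold that bond back.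

Now we turn to the calculation. The level is ωB97M-V/def2-TZVP//B3LYP-D3(BJ)/def2-SVP in the gas phase, the energies are given in free energy (harmonic, 1 M) and a barrier is counted from the separated molecules, unless something else is named. For this step we arrive at a barrier of 10.6 kcal/mol in free energy (harmonic, 1 M) above the separated molecules at ωB97M-V/def2-TZVP//B3LYP-D3(BJ)/def2-SVP in the gas phase. The blind forecast of 9.0 kcal/mol for the barrier in free energy (harmonic, 1 M) above the separated molecules at ωB97M-V/def2-TZVP//B3LYP-D3(BJ)/def2-SVP in the gas phase was 1.6 kcal/mol too low, which counts as a hit. The whole step comes with a reaction energy of -73.1 kcal/mol in free energy (harmonic, 1 M) between the separate, relaxed molecules of the two sides at ωB97M-V/def2-TZVP//B3LYP-D3(BJ)/def2-SVP in the gas phase.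

Let us stay at the saddle point for a while. It has a single imaginary frequency of 252i cm-1, and the path runs in one stage. Of the stretching of the two forming bonds in the imaginary mode, C5-C7 makes up 54%. Take the terminal carbon: the optimised structure has C5-C7 measuring 2.52 Å at the transition state. The forecast of 2.25 Å for C5-C7 was 0.27 Å too short. At the other alkyne carbon we find C1-C2 measuring 2.54 Å. The forecast of 2.45 Å for C1-C2 was 0.09 Å too short, which counts as a hit. The product end supplies the comparison, with C5-C7 measuring 1.51 Å at the product end of the path and C1-C2 measuring 1.52 Å.

Which pairing of frontier orbitals lies closer? The gap from the HOMO of partner A to the LUMO of partner B at B3LYP-D3(BJ)/def2-SVP, 4.8 eV, is smaller than the gap from the HOMO of partner B to the LUMO of partner A at B3LYP-D3(BJ)/def2-SVP, 8.0 eV. Distorting the two partners into their saddle-point shapes has a price: the electronic distortion energy of partner B at B3LYP-D3(BJ)/def2-SVP in the gas phase, 5.3 kcal/mol, is larger than that of partner A, 3.8 kcal/mol. Against that price stands an electronic interaction energy of -11.1 kcal/mol between the two distorted partners at the transition state at B3LYP-D3(BJ)/def2-SVP in the gas phase.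

Next we take up bonding and charge. The charges are IAO charges and the bond orders are of Wiberg's kind, in the IAO basis, at B3LYP-D3(BJ)/def2-SVP. Between the partners, partner A has given up 0.13 e of charge at the transition state, and partner B has taken up 0.13 e of charge at the transition state. Atom by atom, the terminal pair starts with C5, which carries -0.36 e on C5 at the reactant end of the path and then -0.30 e on C5 at the transition state. Its partner atom C7 carries -0.21 e on C7 at the reactant end of the path and then -0.24 e on C7 at the transition state.

What about the bonds themselves? The two forming bonds show a C5-C7 bond order of 0.20 and a C1-C2 bond order of 0.18. Inside partner A we see a C5-N8 bond order of 1.37 and an N8-C1 bond order of 1.36. Inside partner B stands a C7-C2 bond order of 2.67. For the forming pair we note a synchronicity of 0.97 at the transition state, and at the transition state, C5-C7 and C1-C2 are about equally far along. On average the two forming bonds stand at 17% of their change in bond order at the transition state. The blind forecast that the transition state would be early holds: the transition state is early.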